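Notes to self on one cycloaddition, forecast against calculation. The forecaster's first thought on seeing the structures was of a dipole meeting an alkyne that carries two groups it judged to be electron-withdrawing. The forecaster reasoned that the occupied frontier orbital of the dipole and the empty one of the alkyne should carry the interaction, and that this should bring the barrier below what it would assign to an unactivated alkyne. On the two new bonds, the forecaster argued that the ester group and the trifluoromethyl group would polarise the triple bond in opposite directions. It still expected the carbon-carbon contact to be the shorter one at the transition state and the oxygen-carbon contact the longer one. The forecaster mistook the carbon end of the dipole for its more nucleophilic end, which in a nitrile oxide is the oxygen. The forecaster also reasoned that forming the isoxazole ring should release a lot of energy, and that the transition state should therefore come early.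

Now the structures as drawn, to keep the labels straight. The whole reaction is `C[C:8]#[N+:7][O-:5].COC(=O)[C:6]#[C:2]C(F)(F)F>>COC(=O)[c:6]1[c:8](C)[n:7][o:5][c:2]1C(F)(F)F`. For the names used from here on, partner A is `C[C:8]#[N+:7][O-:5]`, which bears O5, N7 and C8, and partner B is `COC(=O)[C:6]#[C:2]C(F)(F)F`, which bears C2 and C6. In the first molecule a methyl group sits on C8, C8 is triply bonded to N7, and N7 carries the formal positive charge next to the formally negative O5. In the second molecule the ester group sits on C6 and the trifluoromethyl group on C2. C8-C6 forms and O5-C2 forms, so a ring closes, and the product `COC(=O)c1c(C)noc1C(F)(F)F` has a ring of five atoms as drawn. At the saddle point the reacting atoms likewise make up a ring of five atoms. On the course of the path, the path has a single stage.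

Geometry is the place to start. The optimised saddle point has C8-C6 measuring 2.31 Å at the transition state. Verdict for that contact: the forecast of 2.15 Å for C8-C6 is 0.16 Å shorter than the calculated value. The other contact at the same point shows O5-C2 measuring 2.16 Å. The forecast of 2.38 Å for O5-C2 is 0.22 Å longer than the calculated value. For scale, the finished ring has C8-C6 measuring 1.44 Å at the product end of the path and O5-C2 measuring 1.33 Å.

Next question: how far have the bonds come? A convention to note down before that: bond orders are Wiberg bond orders in the IAO basis and charges are IAO charges, at B3LYP-D3(BJ)/def2-SVP. For the two new bonds, the bond order of C8-C6 at the transition state, 0.22, and that of O5-C2, 0.24, are about the same. The bonds that were already there show a bond order of 1.40 for N7-O5 at the transition state, a bond order of 2.18 for C8-N7 and a bond order of 2.49 for C6-C2. In terms of progress, on average the two forming bonds stand at 19% of their change in bond order, and the calculation assigns a synchronicity of 0.97 at the transition state. Where the saddle point lies on the way: the blind forecast that the transition state would be early holds: the transition state is early.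

Which way does charge move between the two molecules? At the saddle point partner A has given up 0.12 e of charge at the transition state. On the orbital side, the gap from the HOMO of partner B to the LUMO of partner A at B3LYP-D3(BJ)/def2-SVP, 9.1 eV, is larger than the gap from the HOMO of partner A to the LUMO of partner B at B3LYP-D3(BJ)/def2-SVP, 4.8 eV.

Energies come last. Convention for everything below: the level is ωB97M-V/def2-TZVP//B3LYP-D3(BJ)/def2-SVP in the gas phase and the energies are given in electronic energy, unless something else is named; a barrier is counted from the separated molecules. Splitting the saddle point into its two bent molecules, I get that the electronic distortion energy of partner B at B3LYP-D3(BJ)/def2-SVP in the gas phase, 8.6 kcal/mol, is smaller than that of partner A, 15.1 kcal/mol. Set against these costs is an electronic interaction energy of -18.6 kcal/mol between the two distorted partners at the transition state at B3LYP-D3(BJ)/def2-SVP in the gas phase. At the level of the geometry itself this goes with a barrier in electronic energy above the separated molecules at B3LYP-D3(BJ)/def2-SVP in the gas phase that comes to 5.0 kcal/mol. The overall change from the two molecules to the isoxazole is a -90.6 kcal/mol reaction energy in electronic energy between the separate, relaxed molecules of the two sides at ωB97M-V/def2-TZVP//B3LYP-D3(BJ)/def2-SVP in the gas phase. The number I actually want to remember is a barrier in electronic energy above the separated molecules at ωB97M-V/def2-TZVP//B3LYP-D3(BJ)/def2-SVP in the gas phase that comes to 8.3 kcal/mol. Against it, the blind forecast of 10.5 kcal/mol for the barrier in electronic energy above the separated molecules at ωB97M-V/def2-TZVP//B3LYP-D3(BJ)/def2-SVP in the gas phase lies 2.2 kcal/mol over the calculated value.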